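The bonds to read in `C1([C:8]([C@@H](CC)N(N1c1ccccc1)C)=[CH2:3])=O.C[C:1](C)C>>C[C:1](C)([CH2:3][C:8]1C(=O)N(N([C@@H]1CC)C)c1ccccc1)C` are C3-C1 and C3-C8. C3-C1 forms, C3-C8 drops to a single bond, and no bond breaks. The change drawn is an addition of a carbon radical to the methylene end of an alkene that bears a carbonyl group. The substrate is a five-membered ring holding two adjacent nitrogens, one bearing a methyl group and the other a phenyl group, plus a carbonyl carbon and a carbon bearing an ethyl group. C8 lies in that ring between the carbonyl carbon and the carbon with the ethyl group, and C3 is a bare methylene outside the ring. C1 is the radical carbon of the tert-butyl radical and carries three methyl groups. In the product C3 joins C8 to C1, and the radical carbon is now C8, next to the carbonyl carbon.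

How close do C3 and C1 come at the transition state? Has C3-C8 stretched much there? The forming bond has C3-C1 of length 2.35 Å at the saddle, set beside C3-C1 of length 1.55 Å at the path's product end. The alkene bond has a C3-C8 separation of 1.32 Å at the reactant end of the path, C3-C8 measuring 1.35 Å at the transition state and C3-C8 measuring 1.48 Å at the path's end.

How high is the energy needed to bring the radical onto C3, and how much comes out on the other side? For the energies, gas-phase electronic energy is meant, counted from the partners' complex. A neural network potential named OrbMol v2 produced both geometries and energies. This step has a barrier of 2.4 kcal/mol. Across the whole step there is a reaction energy of -28.6 kcal/mol from one end of the path to the other. The barrier starts from a single conformer and arrangement of the partners, and a lower one is not ruled out. The potential approximates ωB97M-V in def2-TZVPD.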